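In `COC(=O)[C:7]#[N+:4][S-:9].CC(=O)O[C:8]1=[CH:1]CCC1>>COC(=O)[C:7]1=[N:4][S:9][C@@H:1]2CCC[C@:8]12OC(C)=O`, the bonds that have to be made are C7-C8 and S9-C1, and no atom leaves its partner. The step drawn here, read from left to right, is a 1,3-dipolar cycloaddition of a nitrile sulfide to an alkene. The nitrile sulfide is a chain of three atoms: carbon C7, nitrogen N4 and sulfur S9. C7 is joined to N4 by a triple bond, N4 carries a formal positive charge, and S9, the terminal atom, carries a formal negative charge. C7 also bears a methoxycarbonyl group, an ester whose carbonyl carbon is bonded directly to C7. The other reactant is a cyclopentene in which C8 and C1 are the two alkene carbons. C8 bears an acetoxy group through its ester oxygen and carries no hydrogen, while C1 carries one hydrogen. In the product, C7-C8 joins the ester-bearing carbon to the acetoxy-bearing carbon, and S9-C1 joins the sulfur to the carbon with the hydrogen. C8-C1 drops to a single bond, and C7-N4 is drawn as a double bond where the reactant has a triple bond. The formal charges on N4 and S9 are absent from the product. A new five-membered ring runs through C7, N4, S9, C1 and C8, and it shares C8-C1 with the carbocycle. C8 has four substituents other than hydrogen: C7, C1, a ring methylene and the acetoxy oxygen. The product is drawn with a defined configuration at both C1 and C8. One level serves throughout, B3LYP-D3(BJ)/def2-SVP, and the energies are electronic; the structures are the gas-phase ones throughout, and a solvent model is laid on them in single-point calculations; the zero of every barrier is the separated molecules. From the gas phase to a conductor-like polarizable continuum model of toluene this step's barrier goes from 2.2 kcal/mol to 3.6 kcal/mol; that makes a shift of +1.4 kcal/mol. Among the steps counted for the class, 570 in all, the shift of the barrier has +1.4 kcal/mol as its median and +0.9 kcal/mol to +2.3 kcal/mol as the span of eight in ten; this step is one of the counted; it lies within that span. If a further step of this class is in question, add 1.4 kcal/mol to the value in the gas phase, and the result estimates that step's barrier in the conductor-like model of toluene, plus or minus 0.9 kcal/mol (so far does the span reach from its median); no error of a continuum model is in that margin, only the spread of the shift; with 0.9 kcal/mol of margin on 1.4 kcal/mol, eight cases of ten share the sign of the shift, while its size runs from +0.9 kcal/mol to +2.3 kcal/mol. For the step at hand, 2.2 kcal/mol plus 1.4 kcal/mol gives 3.6 kcal/mol, the very value computed in the conductor-like model of toluene, to the tenth; with nothing added the gap would be 1.4 kcal/mol.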